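`C[C:6](C)=[N:4]/[N:7]=[N:1]/N`

I start with the bonds. C6-N1 forms. That is the one new bond, and no bond is cut outright. C6-N4 drops to a single bond. N7-N4 rises to a double bond. N7-N1 drops to a single bond. I write the whole change down as `C[C:6](C)=[N:4]/[N:7]=[N:1]/N>>C[C:6]1(C)[N:4]=[N:7][N:1]1N`.

Now I look at the open chain `C[C:6](C)=[N:4]/[N:7]=[N:1]/N`. C6 carries two methyl groups and is doubly bonded to N4. N4 is singly bonded to N7. N7 is doubly bonded to N1. N1 carries the amino group. The chain runs C6, N4, N7, N1, so joining its two ends closes a ring. I check this on `C[C:6]1(C)[N:4]=[N:7][N:1]1N`. The drawn ring there holds those four atoms. C6 keeps both methyl groups. N1 keeps its amino group.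

At the saddle point the reacting atoms form a ring of four atoms. I accept that and move on.

Now the questions. How high is the climb to that saddle point? How much does the number move when the level changes and the geometries stay as they are? Where does the product minimum lie against the reactant minimum?

I need a convention before any energy. I fix it now: the level is B3LYP-D3(BJ)/def2-SVP in the gas phase and the energies are given in electronic energy, unless something else is named; a barrier is counted from the minimum at the reactant end of the path.

The barrier comes next. I take the geometry's own level, then the three single-point levels, one name after another. In the calculation, on the geometries optimised at B3LYP-D3(BJ)/def2-SVP, the saddle point's and those of the minima on both sides, the barrier in electronic energy above the minimum at the reactant end of the path in the gas phase comes to 37.8 kcal/mol at B3LYP-D3(BJ)/def2-SVP, 39.1 kcal/mol at B3LYP/def2-SVP, 38.9 kcal/mol at M06-2X/def2-TZVP and 36.8 kcal/mol at ωB97M-V/def2-TZVP.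

Then the reaction energy, in the same order of levels. The geometry's own level has a 20.9 kcal/mol reaction energy in electronic energy between the minima at the two ends of the path at B3LYP-D3(BJ)/def2-SVP in the gas phase. Next I note a 22.7 kcal/mol reaction energy in electronic energy between the minima at the two ends of the path at B3LYP/def2-SVP//B3LYP-D3(BJ)/def2-SVP in the gas phase. The third level yields an 18.0 kcal/mol reaction energy in electronic energy between the minima at the two ends of the path at M06-2X/def2-TZVP//B3LYP-D3(BJ)/def2-SVP in the gas phase. The fourth entry is a 15.8 kcal/mol reaction energy in electronic energy between the minima at the two ends of the path at ωB97M-V/def2-TZVP//B3LYP-D3(BJ)/def2-SVP in the gas phase.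

Only the shifts of the barrier against the geometry's own level remain. I keep the order of levels. Going from B3LYP-D3(BJ)/def2-SVP to B3LYP/def2-SVP//B3LYP-D3(BJ)/def2-SVP, in electronic energy in the gas phase, raises the barrier, counted from the minimum at the reactant end of the path, by 1.3 kcal/mol. Going from B3LYP-D3(BJ)/def2-SVP to M06-2X/def2-TZVP//B3LYP-D3(BJ)/def2-SVP, in electronic energy in the gas phase, raises the barrier, counted from the minimum at the reactant end of the path, by 1.1 kcal/mol.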